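`C[N:3]=[N+:1]=[N-:8].C[C:4]#[C:9]c1cccnc1>>C[n:3]1[n:1][n:8][c:4](C)[c:9]1-c1cccnc1`

`C=C[N:3]=[N+:1]=[N-:8].C[C:4]#[C:9]c1cccnc1>>C=C[n:3]1[n:1][n:8][c:4](C)[c:9]1-c1cccnc1`

Taken from left to right as drawn, the one reaction is a 1,3-dipolar cycloaddition of an azide to an alkyne and so is the other.

The methyl member and the vinyl member share their alkyne, `C[C:4]#[C:9]c1cccnc1`, in which a triple bond joins C9 to C4, C4 carries a methyl group and C9 carries the pyridine ring. Beside it on the left-hand side stands an azide, a chain of three nitrogens running N3, N1, N8, with a substituent on N3. The right-hand side of each reaction is one molecule, a triazole: its five-membered ring consists of N3, N1, N8, C4 and C9. That side has two bonds that the left-hand side lacks, N3-C9 and N8-C4, and these close the ring. No pair of bonded atoms is parted: the triple bond C9-C4 is gone, with C9 and C4 remaining neighbours in the ring, and N1-N8, a double bond in the drawn azide, becomes a ring bond. The one group that is changed is the substituent on N3: a methyl group in the methyl member, a vinyl group in the vinyl member. On each side this group sits directly on N3, an atom whose bonds change. On the right-hand side N3 is bonded to C9, so the group stands next to C9, while N8 and C4 each lie two ring bonds from N3.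

A reaction energy is, for both members, the difference between the separate, relaxed molecules of the two sides, left-hand side subtracted from right-hand side; which member has the lower, that is the more negative, reaction energy is said only for differences above 1.0 kcal/mol; the four reaction energies are electronic energies, computed at B3LYP-D3(BJ)/def2-SVP; the same structures, those optimised in the gas phase, are used in both media. The reaction energies in the gas phase are -71.6 kcal/mol (the methyl member) and -67.8 kcal/mol (the vinyl member): a difference of 3.8 kcal/mol, and the methyl member lies lower. The methyl member's reaction energy in a conductor-like polarizable continuum model of acetonitrile amounts to -73.5 kcal/mol, the vinyl member's to -69.4 kcal/mol, so that the methyl member lies 4.1 kcal/mol lower. The difference, the vinyl member's reaction energy less the methyl member's, is what a formal exchange would cost or give: the vinyl member's reaction forwards together with the methyl member's backwards. From the gas phase to the conductor-like model of acetonitrile, -1.9 kcal/mol is the shift of the methyl member's reaction energy and -1.6 kcal/mol that of the vinyl member's; that takes the difference from +3.8 kcal/mol to +4.1 kcal/mol: a change of 0.3 kcal/mol. In this class, where 420 pairs of 327 reactions are counted, one reaction energy shifts by 1.2 kcal/mol and a pair's difference by 0.4 kcal/mol (median sizes); in eight pairs out of ten the difference changes by 1.0 kcal/mol at most; a lower member can be named in the gas phase in 264 pairs: in the conductor-like model of acetonitrile the same member is lower in 215, the other in 1, and the call is too close in 48; this pair was itself counted. Looking ahead to the next pair of this class, take the difference as it stands in the gas phase and use that value in the conductor-like model of acetonitrile: eight pairs out of ten stay within 1.0 kcal/mol; the ranking is kept in 215 of 264 ranked pairs; the 0.4 kcal/mol of a difference compares with 1.2 kcal/mol for a reaction energy on its own: at least double; what is measured is the change of medium, not the error of the continuum model. The rule, applied to this pair, misses by 0.3 kcal/mol, within the 1.0 kcal/mol allowed; the methyl member stays the lower member, in the gas phase and in the conductor-like model of acetonitrile.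

How often such an estimate holds was counted on some computed cases of the class; for further cases it may hold less often.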